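`N#C[C:8]#[N+:2][O-:9].N#C[C:1]1=[CH:3]CCC1=O`

The bonds of this reaction change in a ring of five atoms: C8, N2 and O9 from one molecule, C1 and C3 from the other. The reaction as drawn is `N#C[C:8]#[N+:2][O-:9].N#C[C:1]1=[CH:3]CCC1=O>>N#C[C:8]1=[N:2][O:9][C@@H:3]2CCC(=O)[C@:1]12C#N`. The first molecule, `N#C[C:8]#[N+:2][O-:9]`, is an open chain. A cyano group sits on C8, C8 is joined to N2 by a triple bond, and N2 is joined to O9 by a single bond. N2 carries a formal positive charge and O9 a formal negative charge. The second molecule, `N#C[C:1]1=[CH:3]CCC1=O`, is a five-membered carbocyclic ketone with one ring double bond, between C1 and C3. C1 bears a cyano group and is bonded to the carbonyl carbon. C3 bears one hydrogen and is bonded to a methylene group, and a second methylene group links that one to the carbonyl carbon. Two bonds form: C8-C1 forms between the two carbons that carry cyano groups, and O9-C3 forms between the oxygen and the ring carbon that bears hydrogen. C8-N2 drops to a double bond, C1-C3 drops to a single bond, and the two formal charges are absent from the product. The product, `N#C[C:8]1=[N:2][O:9][C@@H:3]2CCC(=O)[C@:1]12C#N`, holds a new five-membered ring that runs through C8, N2, O9, C3 and C1. This ring shares C1 and C3 with the carbocycle, which is now a saturated ketone. The cyano group of the first molecule stays on C8, now a ring carbon. The other cyano group stays on C1, a quaternary carbon bonded to C8, C3, the carbonyl carbon and the cyano carbon. C3 keeps its hydrogen and carries O9 and the methylene group. The carbonyl group stands beside C1, and C1 and C3 are drawn as stereocentres.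

As drawn, this reaction is a 1,3-dipolar cycloaddition of a nitrile oxide to an alkene; a card of that class is counted over 31 such reactions that we have computed ourselves, each with a path that joins its two ends; all of them pair a nitrile oxide with a cyclic enone, come from parent structures in which the group on the nitrile oxide's carbon and the group on the double-bond carbon beside the carbonyl carbon of the cyclopentenone are varied, and have 13 to 17 non-hydrogen atoms in all. A barrier counts from the separated molecules; all energies are electronic, at ωB97M-V/def2-TZVP//B3LYP-D3(BJ)/def2-SVP in the gas phase. The card's median barrier is 11.9 kcal/mol, and eight of ten of its barriers lie between 7.8 kcal/mol and 14.8 kcal/mol. How far such an estimate carries, the members show: left out in turn and given the median of the others, they are missed by 2.2 kcal/mol on the mean; for 58% of them the estimate lies within two kcal/mol. This reaction's own estimate, made without it, is 11.7 kcal/mol. The barrier from the calculation itself is 14.8 kcal/mol. This barrier lies at the upper edge of the span in which eight of ten of the card's barriers lie. The estimate came out 3.1 kcal/mol too low, a miss larger than the card's mean error of 2.2 kcal/mol. At the saddle point, C8-C1: between 2.10 Å and 2.29 Å in eight of ten of the card's reactions, 2.20 Å by the card's estimate, 2.23 Å in the calculation; O9-C3: between 2.11 Å and 2.58 Å in eight of ten of the card's reactions, 2.41 Å by the card's estimate, 2.15 Å in the calculation. By how far its bonds have changed, this is an early transition state.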